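`C=[C:9]1O[CH:6]=[C:8](C)[O:3]1`

What has to change for this step to happen at all? C9-C6 forms and C9-O3 breaks; these are the bonds to keep an eye on. The whole step is `C=[C:9]1O[CH:6]=[C:8](C)[O:3]1>>C=[C:9]1O[CH:6]1[C:8](C)=[O:3]`.

Read the reactant `C=[C:9]1O[CH:6]=[C:8](C)[O:3]1` as drawn. It holds a ring of five atoms. C9 carries a methylene group outside that ring and is bonded to two ring oxygens, one of them O3. O3 is bonded on its other side to C8, which bears a methyl group. C8 is doubly bonded to C6, and C6 is joined to the other ring oxygen.

Now read the product `C=[C:9]1O[CH:6]1[C:8](C)=[O:3]`. C9 keeps its methylene group and its bond to the unlabelled oxygen, and it is now bonded to C6, so a ring of three atoms stands where the ring of five stood. O3 has left C9. C8-O3 rises to a double bond, and C8-C6 drops to a single bond. What was an oxygen in the ring is now the oxygen of an acetyl group hanging on C6.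

Which atoms take part at the saddle point? C9, C6, C8 and O3, and there they form a ring of four atoms.

A sceptic asks next what a barrier for this step means. From where is it counted, in which kind of energy, and on whose structures? The convention comes before any number: barriers are counted from the minimum at the reactant end of the path; unless something else is named they are given in electronic energy, in the gas phase, at B3LYP-D3(BJ)/def2-SVP.

How high is the climb, then, and what does each of the other levels make of it? On that question, keeping the structures of the saddle point and of the minima on both sides as B3LYP-D3(BJ)/def2-SVP gave them, the barrier in electronic energy above the minimum at the reactant end of the path in the gas phase is 70.8 kcal/mol at B3LYP-D3(BJ)/def2-SVP, 70.8 kcal/mol at B3LYP/def2-SVP, 74.4 kcal/mol at M06-2X/def2-TZVP and 72.0 kcal/mol at ωB97M-V/def2-TZVP.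

What does the step cost between its two ends? At the geometry's own level the answer is a reaction energy of 21.3 kcal/mol in electronic energy between the minima at the two ends of the path at B3LYP-D3(BJ)/def2-SVP in the gas phase. Next stands a reaction energy of 21.2 kcal/mol in electronic energy between the minima at the two ends of the path at B3LYP/def2-SVP//B3LYP-D3(BJ)/def2-SVP in the gas phase. Then comes a reaction energy of 20.5 kcal/mol in electronic energy between the minima at the two ends of the path at M06-2X/def2-TZVP//B3LYP-D3(BJ)/def2-SVP in the gas phase. The remaining level yields a reaction energy of 19.9 kcal/mol in electronic energy between the minima at the two ends of the path at ωB97M-V/def2-TZVP//B3LYP-D3(BJ)/def2-SVP in the gas phase.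

How does each barrier stand against that of the geometry's own level? Taking the levels in the same order, going from B3LYP-D3(BJ)/def2-SVP to B3LYP/def2-SVP//B3LYP-D3(BJ)/def2-SVP, in electronic energy in the gas phase, moves the barrier, counted from the minimum at the reactant end of the path, by 0.0 kcal/mol, which counts as about the same. For the next level, going from B3LYP-D3(BJ)/def2-SVP to M06-2X/def2-TZVP//B3LYP-D3(BJ)/def2-SVP, in electronic energy in the gas phase, raises the barrier, counted from the minimum at the reactant end of the path, by 3.7 kcal/mol. And for the remaining one, going from B3LYP-D3(BJ)/def2-SVP to ωB97M-V/def2-TZVP//B3LYP-D3(BJ)/def2-SVP, in electronic energy in the gas phase, raises the barrier, counted from the minimum at the reactant end of the path, by 1.2 kcal/mol.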